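Reading `C[C:1]#[N+:3][S-:8].C[C:9](C)=[CH:2]c1ncco1>>C[C:1]1=[N:3][S:8][C@H:2](c2ncco2)[C:9]1(C)C`, the bonds to make are C1-C9 and S8-C2, and the multiple bonds to be reduced are C1-N3 and C9-C2. As drawn, from left to right, this step is a 1,3-dipolar cycloaddition of a nitrile sulfide to an alkene.

The nitrile sulfide `C[C:1]#[N+:3][S-:8]` is a short chain of four heavy atoms. A methyl group sits on C1, C1 is triple-bonded to N3, N3 carries the formal plus charge, and S8 at the open end of the chain carries the formal minus charge. The alkene `C[C:9](C)=[CH:2]c1ncco1` has its double bond between C9 and C2, and its two ends differ. C9 carries two methyl groups and no hydrogen. C2 carries one hydrogen and an oxazole ring, a five-membered ring with one nitrogen and one oxygen, joined through the ring carbon that stands between those two atoms.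

The labels pair the ends of the two molecules: the carbon end of the nitrile sulfide, C1, bonds to C9, the carbon with the two methyl groups, and the sulfur end, S8, bonds to C2, the carbon with the oxazole ring. In the same step C9-C2 drops to a single bond, C1-N3 drops to a double bond, and the formal charges on N3 and S8 are gone.

The product `C[C:1]1=[N:3][S:8][C@H:2](c2ncco2)[C:9]1(C)C` has a new five-membered ring of C1, N3, S8, C2 and C9, with the double bond between C1 and N3. C1 keeps its methyl group, C9 now has four carbon neighbours, and C2 bears S8, C9, the oxazole ring and one hydrogen, as a stereocentre in the drawn product.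

The geometries come from B3LYP-D3(BJ)/def2-SVP; the barriers, electronic energies in the gas phase, count from the separated molecules. From B3LYP/def2-SVP to B3LYP-D3(BJ)/def2-SVP this step's barrier goes from 18.3 kcal/mol to 7.8 kcal/mol: by -10.5 kcal/mol. Its class, 453 steps computed alike, has a median of -9.6 kcal/mol for that change, with eight of ten from -11.5 kcal/mol to -7.5 kcal/mol: this step lies inside that span. Add the class's median to a barrier at B3LYP/def2-SVP: in eight of ten or more of these steps the sum lay within 2.1 kcal/mol of the barrier at B3LYP-D3(BJ)/def2-SVP; on a next step of the class allow for as much. This step's own sum, 8.7 kcal/mol, misses its barrier at B3LYP-D3(BJ)/def2-SVP by 0.9 kcal/mol: within the allowance.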